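`N/[C:8]([C:4](=[O:3])[NH2:1])=[CH:9]/O`

A: Two bonds carry this step. N1-C9 forms and C4-N1 breaks. The reactant is `N/[C:8]([C:4](=[O:3])[NH2:1])=[CH:9]/O` and the product is `N[C:8](=[C:4]=[O:3])[C@@H:9](O)[NH2:1]`.

B: Let me read the atoms. N1 is the amide nitrogen on the carbonyl carbon C4. C4 is bonded to C8, and C8 is double-bonded to C9, the carbon that bears the hydroxyl group. The amino group of the amide leaves C4 and arrives at C9?

A: Yes. The reacting atoms N1, C4, C8 and C9 form a ring of four atoms in the transition state. Around that ring the drawing shifts as well. C8-C9 drops to a single bond, and C4-C8 rises to a double bond. In the product C4 holds two double bonds, one to C8 and one to O3, and C9 holds a hydrogen, the hydroxyl group and the newly arrived amino group.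

B: Then my questions. How high is the climb? Where on the path does the transition state lie? And where do N1-C9 and C4-N1 stand at points along the way?

A: Conventions come ahead of any number. For bonding, by bond order is meant the Wiberg bond order in the IAO basis, by charge the IAO charge. For the energetics, energies are given in electronic energy at B3LYP-D3(BJ)/def2-SVP in the gas phase, unless something else is named, and a barrier is counted from the minimum at the reactant end of the path.

B: Start near the reactant end, and look at the gap between N1 and C9 and at the amide bond.

A: The calculation gives that at 24% of the stretch of the path in which the bonds change the electronic energy at B3LYP-D3(BJ)/def2-SVP in the gas phase is 46.2 kcal/mol above the minimum at the reactant end of the path, with N1-C9 at 2.34 Å (bond order 0.10), C4-N1 at 1.46 Å (0.97).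

B: Now the top of the path. Where is it?

A: According to the calculation, the transition state lies at 41% of the stretch of the path in which the bonds change. Also, judged by how far the bond changes have come, the transition state is early.

B: And the height there?

A: The calculation gives a barrier of 60.4 kcal/mol in electronic energy above the minimum at the reactant end of the path at B3LYP-D3(BJ)/def2-SVP in the gas phase. A second treatment on the same geometry gives a barrier of 59.6 kcal/mol in electronic energy above the minimum at the reactant end of the path at ωB97M-V/def2-TZVP//B3LYP-D3(BJ)/def2-SVP in the gas phase.

B: How does each of the two bonds progress through the stretch?

A: For the new bond, the calculation finds that N1-C9 is half changed at 43% of the stretch of the path in which the bonds change. For the old one, it finds that C4-N1 is half changed at 58% of that stretch.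

B: Is there any resting place between those two marks?

A: In the calculation, the path has a single stage.

B: Then go to the product end. Look at the same two distances again, and at the energy of the molecule once the amino group sits on C9.

A: There the calculation gives that at 100% of the stretch of the path in which the bonds change the electronic energy at B3LYP-D3(BJ)/def2-SVP in the gas phase is 35.1 kcal/mol above the minimum at the reactant end of the path, with N1-C9 at 1.47 Å (bond order 0.98), C4-N1 at 2.41 Å (0.08).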